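`CC(=O)[C@@]1(C)C[C@H:3]2[N:7]=[N:6][C@@H:5]1[CH:2]=[N:1]2`

Two carbon atoms, C3 and C5, hold the azo unit N6-N7 in the bicycle. C5 is bonded to a quaternary carbon that carries an acetyl group and a methyl group, and it is also bonded to C2. C3 is bonded to N1 and to a methylene group, which leads back to the same quaternary carbon. C3 and C5 are therefore bridgeheads, linked by three two-atom bridges: the azo unit, the imine C2-N1, and the two-carbon bridge. The step as drawn is `CC(=O)[C@@]1(C)C[C@H:3]2[N:7]=[N:6][C@@H:5]1[CH:2]=[N:1]2>>CC(=O)[C@@]1(C)C[CH:3]=[N:1][CH:2]=[CH:5]1.[N:6]#[N:7]`. As drawn, from left to right, this step is a retro-Diels-Alder loss of dinitrogen from the bicyclic adduct of an azine and an alkene. Two bonds break, C5-N6 and N7-C3, and the azo unit leaves as dinitrogen. In the remaining ring, C5-C2 rises to a double bond, C3-N1 rises to a double bond, and N1-C2 drops to a single bond.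

The forecaster expected the developing p orbitals on C3 and C5 to come into conjugation with the C2-N1 double bond as C5-N6 and N7-C3 stretched. That overlap should give the transition state allylic-type stabilization. The forecaster mistakenly judged azo bicycles of this kind thermally robust, though those with an unsaturated bridge are known to lose dinitrogen readily, and it reasoned that the imine bridge should bring the barrier somewhat below that of a saturated analogue. The forecaster expected the step to run downhill because the azo group would become a triple bond and a conjugated azadiene would form.

How high does the saddle point stand? For all that follows, the level is ωB97M-V/def2-TZVP//B3LYP-D3(BJ)/def2-SVP in the gas phase and the energies are given in electronic energy, unless something else is named; a barrier is counted from the reactant at its lowest located minimum. The calculation assigns the step an 11.0 kcal/mol barrier in electronic energy above the reactant at its lowest located minimum at ωB97M-V/def2-TZVP//B3LYP-D3(BJ)/def2-SVP in the gas phase. The blind forecast of 38.0 kcal/mol for the barrier in electronic energy above the reactant at its lowest located minimum at ωB97M-V/def2-TZVP//B3LYP-D3(BJ)/def2-SVP in the gas phase was 27.0 kcal/mol too high.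

Zero-point energy is the vibrational energy a molecule retains even in its lowest vibrational state. With that term included, the step shows a 9.0 kcal/mol barrier in electronic energy with zero-point energy above the reactant at its lowest located minimum at ωB97M-V/def2-TZVP//B3LYP-D3(BJ)/def2-SVP in the gas phase. Separately, going from electronic energy to electronic energy with zero-point energy at B3LYP-D3(BJ)/def2-SVP in the gas phase lowers the barrier, counted from the reactant at its lowest located minimum, by 2.0 kcal/mol. The next kind of energy gives a 9.3 kcal/mol barrier in enthalpy above the reactant at its lowest located minimum at ωB97M-V/def2-TZVP//B3LYP-D3(BJ)/def2-SVP in the gas phase. For the same kind, going from electronic energy to enthalpy at B3LYP-D3(BJ)/def2-SVP in the gas phase lowers the barrier, counted from the reactant at its lowest located minimum, by 1.7 kcal/mol. The harmonic treatment then yields an 8.8 kcal/mol barrier in free energy (harmonic, 1 atm) above the reactant at its lowest located minimum at ωB97M-V/def2-TZVP//B3LYP-D3(BJ)/def2-SVP in the gas phase. Here going from electronic energy to free energy (harmonic, 1 atm) at B3LYP-D3(BJ)/def2-SVP in the gas phase lowers the barrier, counted from the reactant at its lowest located minimum, by 2.2 kcal/mol. Treating the low modes after Grimme yields an 8.7 kcal/mol barrier in free energy (low modes after Grimme, 1 atm) above the reactant at its lowest located minimum at ωB97M-V/def2-TZVP//B3LYP-D3(BJ)/def2-SVP in the gas phase. On the molar standard state, the harmonic treatment gives an 8.8 kcal/mol barrier in free energy (harmonic, 1 M) above the reactant at its lowest located minimum at ωB97M-V/def2-TZVP//B3LYP-D3(BJ)/def2-SVP in the gas phase, and the low-mode treatment gives an 8.7 kcal/mol barrier in free energy (low modes after Grimme, 1 M) above the reactant at its lowest located minimum at ωB97M-V/def2-TZVP//B3LYP-D3(BJ)/def2-SVP in the gas phase.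

What remains is where the step leads. The path has a reaction energy in electronic energy between the minima at the two ends of the path at ωB97M-V/def2-TZVP//B3LYP-D3(BJ)/def2-SVP in the gas phase that comes to -36.6 kcal/mol. The same path has a reaction energy in electronic energy between the minima at the two ends of the path at B3LYP-D3(BJ)/def2-SVP in the gas phase that comes to -34.4 kcal/mol. The two sides have a reaction energy in electronic energy between the separate, relaxed molecules of the two sides at ωB97M-V/def2-TZVP//B3LYP-D3(BJ)/def2-SVP in the gas phase that comes to -34.7 kcal/mol. The blind forecast of -50.0 kcal/mol for the reaction energy in electronic energy between the separate, relaxed molecules of the two sides at ωB97M-V/def2-TZVP//B3LYP-D3(BJ)/def2-SVP in the gas phase was 15.3 kcal/mol too low.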